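The question is which bonds change in the step `C[C:4](C)=[CH2:2].[H]/N=C(\N)[CH:8]=O>>[H]/N=C(\N)[C:8](=O)[CH2:2][CH:4](C)C`, and how its barrier is to be read. In `C[C:4](C)=[CH2:2]` the alkene carbon C4 bears two methyl groups, and its partner C2 is a methylene end with two hydrogens. In `[H]/N=C(\N)[CH:8]=O` the aldehyde carbon C8 bears the hydrogen H8 and a doubly bonded oxygen, and next to C8 stands the amidine carbon, which carries an imino group and an amino group. A carbon-carbon bond forms, a carbon-hydrogen bond forms, a carbon-hydrogen bond breaks and a carbon-carbon double bond becomes a single bond: this pattern the step shares with the other members of its class, steps that start from two molecules, all from a public data set, all recomputed at one level. Membership goes by the changing bonds and by which of them share an atom, not by what else the molecules bear; the largest member has 10 non-hydrogen atoms. Here the two starting molecules are the alkene and the aldehyde. The aldehyde supplies both of the atoms that the alkene takes up: its hydrogen and its carbon. The C8-H8 bond breaks. The C4-H8 bond forms at the alkene carbon with the two methyl groups. The C2-C8 bond forms at the methylene end. The C4-C2 bond drops to a single bond. At the saddle point C2, C4, H8 and C8 form a ring of four atoms. The product `[H]/N=C(\N)[C:8](=O)[CH2:2][CH:4](C)C` is a ketone: its carbonyl carbon C8 stands between the amidine carbon and the methylene C2, and C4 now bears the former H8, two methyl groups and C2. Measured from the separated molecules, the two barriers share one level, B3LYP-D3(BJ)/def2-SVP, which also gave geometries and harmonic frequencies; each gas counts as ideal, 1 atm, 298.15 K; in this class two molecules meet at the saddle point. A Gibbs free energy of activation adds to the electronic barrier the changes in zero-point energy, thermal enthalpy and, times minus the temperature, entropy. In free energy the barrier of this step reads 50.3 kcal/mol, in electronic energy 36.7 kcal/mol: they differ by the correction, +13.6 kcal/mol. By itself the entropy term is +14.0 kcal/mol: two molecules that moved freely are one unit at the saddle point, and that motion is now vibration. 72 steps counted for the class: a median correction of +12.5 kcal/mol, four in five between +10.0 kcal/mol and +14.5 kcal/mol; this step's correction lies inside that range. The rule to carry over: electronic barrier plus 12.5 kcal/mol gives the barrier in free energy, within 2.5 kcal/mol for at least four in five counted steps. On this step the rule predicts 49.2 kcal/mol, the calculation finds 50.3 kcal/mol, 1.1 kcal/mol away, inside the margin.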